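`O1[C@@H](n2ccc3cnc[n:6]c23)C[C@H](O)[C@H]1CO.C[CH2:2][Br:5]`

N6-C2 is the bond to be made and C2-Br5 the bond to be broken in `O1[C@@H](n2ccc3cnc[n:6]c23)C[C@H](O)[C@H]1CO.C[CH2:2][Br:5]>>O[C@H]1C[C@H](n2ccc3c2[n+:6](cnc3)[CH2:2]C)O[C@@H]1CO.[Br-:5]`. In kind, the step is a halide displacement at carbon by the ring nitrogen of a pyridine-type ring. In the substrate N6 is an uncharged nitrogen of a six-membered ring, bonded to two ring carbons, and that ring is fused to a five-membered ring. In the bromoethane C2 is the methylene carbon, bonded to Br5 and to the methyl group. In the products N6 carries the ethyl group and a formal positive charge, and Br5 stands alone as bromide with a formal negative charge. Two uncharged reactants give a pair of ions. How high does the saddle point between these two sides lie? Does one saddle point have one barrier, and which kind of energy and which reference stand behind each figure? The measure is gas-phase electronic energy, from the separated molecules, save where noted. The source of both energies and geometries is OrbMol v2 (a neural network potential). For this saddle point the calculation arrives at a barrier that comes to 31.5 kcal/mol in electronic energy above the isolated molecules. Bare electronic energy is the first kind; the next one available is free energy with low modes after Grimme. In that treatment the entropy of each vibration lies between that of a harmonic oscillator and that of a free rotor, the softer the vibration, the closer to the rotor, while zero-point energy and enthalpy stay harmonic. Free energy (low modes after Grimme, 1 atm and 298 K) instead of electronic energy raises the barrier counted from the separated molecules by 13.2 kcal/mol. The saddle point then stands at a barrier that comes to 44.7 kcal/mol in free energy above the isolated molecules. From where is the barrier counted when two partners meet? The separate molecules are one answer, and the pair of partners is another. The electronic barrier is 6.0 kcal/mol higher from the complex of both partners than from the isolated molecules. In electronic energy the same saddle point carries a barrier that comes to 37.5 kcal/mol in electronic energy above the complex of both partners. In free energy it carries a barrier that comes to 38.8 kcal/mol in free energy above the complex of both partners. The path was followed from one initial conformer. The potential stands in for ωB97M-V/def2-TZVPD.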